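`C[C:5](C)=[CH:1]Br.Clc1ccc([C:2](=[O:8])[O:9][OH:6])cc1>>C[C:5]1(C)[C@H:1](Br)[O:6]1.Clc1ccc([C:2]([OH:8])=[O:9])cc1`

`C[C:5](C)=[CH:1][N+](=O)[O-].Clc1ccc([C:2](=[O:8])[O:9][OH:6])cc1>>C[C:5]1(C)[C@H:1]([N+](=O)[O-])[O:6]1.Clc1ccc([C:2]([OH:8])=[O:9])cc1`

Read from left to right, both reactions drawn here are of one class: each is an epoxidation of an alkene by a peracid (the Prilezhaev reaction).

The oxidant is common to the bromo member and the nitro member: a peracid built on a benzene ring with a chlorine atom para to the peroxy acid group. Its carbon C2 carries the carbonyl oxygen O8 and the oxygen O9; O9 is joined to O6, and O6 bears H6. The carbon skeleton of the alkene is common as well: C5 carries two methyl groups and is double-bonded to C1, which carries one hydrogen atom. The bond changes are the same in both members. The oxygen O6 passes to the alkene, where the C5-O6 and C1-O6 bonds form and C5-C1 drops to a single bond. The O6-O9 and O6-H6 bonds break. H6 ends on O8, where the H6-O8 bond forms; C2-O8 drops to a single bond, and O9-C2 rises to a double bond. The one group that differs stands on C1: a bromine atom in the bromo member, a nitro group in the nitro member. C1 gains a bond to O6, which places the varied group directly on a reacting atom. Each alkene becomes an epoxide, a three-membered ring of two carbons and one oxygen. In the epoxide, C5 carries the two methyl groups and C1 carries the varied group. The second product, in both members, is the para-chlorobenzoic acid, with O9 as its carbonyl oxygen and the former H6 on O8.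

One set of geometries, from B3LYP-D3(BJ)/def2-SVP, serves both levels; a gap is called only where it is larger than 1.0 kcal/mol; either member's barrier starts from the separated molecules; all barriers here are electronic energies in the gas phase.

At M06-2X/def2-TZVP, the bromo member has a barrier of 26.9 kcal/mol and the nitro member one of 30.7 kcal/mol: the bromo member has the lower one, by 3.8 kcal/mol.

At ωB97M-V/def2-TZVP the calculation gives 22.5 kcal/mol for the bromo member and 25.8 kcal/mol for the nitro member; between the two lies a gap of 3.3 kcal/mol, the bromo member being the lower.

The barriers move by -4.4 kcal/mol for the bromo member and by -4.9 kcal/mol for the nitro member between M06-2X/def2-TZVP and ωB97M-V/def2-TZVP; with its sign, as the nitro member's barrier less the bromo member's, the gap reads +3.8 kcal/mol and then +3.3 kcal/mol: a move of 0.5 kcal/mol.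

Across 570 counted pairs of 412 reactions in this class, the median size of a barrier's move is 4.1 kcal/mol, that of a gap's move 0.2 kcal/mol; 0.5 kcal/mol or less holds for eight of ten gaps; 443 of the pairs have a gap that is called at M06-2X/def2-TZVP: at ωB97M-V/def2-TZVP the order is kept in 422 of these, turned round in none and too close to call in 21; this pair is among those counted.

Where a further pair of the class comes in, take the gap at M06-2X/def2-TZVP as the estimate of the gap at ωB97M-V/def2-TZVP, usually to within 0.5 kcal/mol; the barriers themselves move at least twice as far: 4.1 kcal/mol in the median against 0.2 kcal/mol; the 0.5 kcal/mol comes from the spread of the gaps' moves and holds nothing of the error of either level.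

The gap of this pair moves by 0.5 kcal/mol, which lies within the 0.5 kcal/mol of eight in ten; and the order stands: the lower barrier is the bromo member's at M06-2X/def2-TZVP and at ωB97M-V/def2-TZVP.

How often such an estimate holds was counted on some computed cases of the class; for further cases it may hold less often.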